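Right, the structures. I start from the drawing: `C/[N:6]=[N+:9](\C)[N-:7]C1CC1.CO[CH:3]=[CH2:1]>>CO[C@H:3]1[N:7](C2CC2)[N:9](C)[N:6](C)[CH2:1]1`. N6 carries a methyl group. N9, the middle nitrogen, carries a methyl group and the formal positive charge. N7 carries the formal negative charge and a cyclopropyl group. In the alkene, C3 carries the methoxy group. C1 is the methylene end, with two hydrogens. The step drawn here, read from left to right, is a 1,3-dipolar cycloaddition of an azimine to an alkene.

Now the bonds. N6-C1 forms. N7-C3 forms. C1-C3 drops to a single bond, and N6-N9 drops to a single bond. The drawn product holds a five-membered ring made of N6, N9, N7, C3 and C1, with the methoxy group still on C3.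

Next, where the geometry comes from. The saddle point and the minima on both sides were optimised at B3LYP-D3(BJ)/def2-SVP. At the saddle point the reacting atoms form a ring of five atoms, and the shape is endo, with methoxy as the reference group. Every other level is a single point on those geometries. So I have three questions. Which way does each level shift the barrier? How high is the barrier at each level? What reaction energy goes with each level? I commit to one convention before any energy appears. Unless the sentence names something else, read every energy as electronic energy at B3LYP-D3(BJ)/def2-SVP in the gas phase and every barrier as measured from the separated molecules.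

I take the shifts one level at a time, beginning with the first name on my list. Going from B3LYP-D3(BJ)/def2-SVP to M06-2X/6-311+G(d,p)//B3LYP-D3(BJ)/def2-SVP, in electronic energy in the gas phase, raises the barrier, counted from the separated molecules, by 2.7 kcal/mol. I keep that name and change the basis set. Going from B3LYP-D3(BJ)/def2-SVP to M06-2X/def2-TZVP//B3LYP-D3(BJ)/def2-SVP, in electronic energy in the gas phase, raises the barrier, counted from the separated molecules, by 5.6 kcal/mol. I keep that basis set and change the name. Going from B3LYP-D3(BJ)/def2-SVP to PBE0-D3(BJ)/def2-TZVP//B3LYP-D3(BJ)/def2-SVP, in electronic energy in the gas phase, raises the barrier, counted from the separated molecules, by 3.6 kcal/mol. Another name comes next, again with two basis sets. Going from B3LYP-D3(BJ)/def2-SVP to ωB97X-D/6-311+G(d,p)//B3LYP-D3(BJ)/def2-SVP, in electronic energy in the gas phase, raises the barrier, counted from the separated molecules, by 5.0 kcal/mol. One level remains on my list. Going from B3LYP-D3(BJ)/def2-SVP to ωB97X-D/def2-TZVP//B3LYP-D3(BJ)/def2-SVP, in electronic energy in the gas phase, raises the barrier, counted from the separated molecules, by 7.5 kcal/mol.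

That settles the shifts. Now the barriers themselves, in the same order, with the geometry's own level at the head. With the saddle point and the minima on both sides kept as optimised at B3LYP-D3(BJ)/def2-SVP, the barrier in electronic energy above the separated molecules in the gas phase comes to 12.4 kcal/mol at B3LYP-D3(BJ)/def2-SVP, 15.1 kcal/mol at M06-2X/6-311+G(d,p), 18.0 kcal/mol at M06-2X/def2-TZVP, 16.0 kcal/mol at PBE0-D3(BJ)/def2-TZVP, 17.4 kcal/mol at ωB97X-D/6-311+G(d,p) and 19.9 kcal/mol at ωB97X-D/def2-TZVP.

Now the reaction energies, from the relaxed reactants to the relaxed product, in that order again. The calculation gives the step a -35.2 kcal/mol reaction energy at B3LYP-D3(BJ)/def2-SVP in the gas phase, in electronic energy, between the separate, relaxed molecules of the two sides. Next come a -39.9 kcal/mol reaction energy at M06-2X/6-311+G(d,p)//B3LYP-D3(BJ)/def2-SVP in the gas phase, in electronic energy, between the separate, relaxed molecules of the two sides and a -36.6 kcal/mol reaction energy at M06-2X/def2-TZVP//B3LYP-D3(BJ)/def2-SVP in the gas phase, in electronic energy, between the separate, relaxed molecules of the two sides. Then I reach a -35.5 kcal/mol reaction energy at PBE0-D3(BJ)/def2-TZVP//B3LYP-D3(BJ)/def2-SVP in the gas phase, in electronic energy, between the separate, relaxed molecules of the two sides. The last two entries are a -38.7 kcal/mol reaction energy at ωB97X-D/6-311+G(d,p)//B3LYP-D3(BJ)/def2-SVP in the gas phase, in electronic energy, between the separate, relaxed molecules of the two sides and a -35.9 kcal/mol reaction energy at ωB97X-D/def2-TZVP//B3LYP-D3(BJ)/def2-SVP in the gas phase, in electronic energy, between the separate, relaxed molecules of the two sides.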